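`CS[C:5](=[S:4])[O:6][C:2](C)(C)[CH:3](C)C`

C2 carries two methyl groups and O6. C3, its neighbour, carries two methyl groups and H3. O6 leads on to C5, which also holds a methylthio group and S4, drawn as a double-bonded sulfur. The step as drawn is `CS[C:5](=[S:4])[O:6][C:2](C)(C)[CH:3](C)C>>CS[C:5]([SH:4])=[O:6].C[C:2](C)=[C:3](C)C`. As drawn, from left to right, this step is a Chugaev elimination.

Which bonds change? H3-S4 forms. H3-C3 breaks, and C2-O6 breaks. C3-C2 rises to a double bond, O6-C5 rises to a double bond, and C5-S4 drops to a single bond. At the transition state the reacting atoms form a ring of six atoms.

What should the alkyl part do to the climb? The forecaster reasoned that the two methyl groups on C2 would stabilise the positive character developing there. It expected the new double bond to carry four substituents. This substrate should reach the cyclic transition state with less effort than a simple primary or secondary one.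

What should the overall balance be? The forecaster thought that splitting off a separate fragment would cost energy. It reasoned that exchanging the thiocarbonyl for a carbonyl and forming the tetrasubstituted alkene would repay that cost. The step should then run downhill in electronic energy.

How high is the climb? Unless something else is named, an energy here is an electronic energy at ωB97M-V/def2-TZVP on geometries from B3LYP-D3(BJ)/def2-SVP in the gas phase, and a barrier is counted from the reactant at its lowest located minimum. The calculation finds a barrier in electronic energy above the reactant at its lowest located minimum at ωB97M-V/def2-TZVP//B3LYP-D3(BJ)/def2-SVP in the gas phase that comes to 33.9 kcal/mol. The blind forecast of 30.0 kcal/mol for the barrier in electronic energy above the reactant at its lowest located minimum at ωB97M-V/def2-TZVP//B3LYP-D3(BJ)/def2-SVP in the gas phase came out 3.9 kcal/mol too low.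

What becomes of that figure in other kinds of energy? Zero-point energy comes first, with a barrier in electronic energy with zero-point energy above the reactant at its lowest located minimum at ωB97M-V/def2-TZVP//B3LYP-D3(BJ)/def2-SVP in the gas phase that comes to 30.1 kcal/mol. The enthalpy of activation is the enthalpy difference between the transition state and the reactant, with vibrational and thermal contributions included. For this step the next entry is a barrier in enthalpy above the reactant at its lowest located minimum at ωB97M-V/def2-TZVP//B3LYP-D3(BJ)/def2-SVP in the gas phase that comes to 30.4 kcal/mol. Free energy brings a barrier in free energy (harmonic, 1 atm) above the reactant at its lowest located minimum at ωB97M-V/def2-TZVP//B3LYP-D3(BJ)/def2-SVP in the gas phase that comes to 29.3 kcal/mol. The other standard state brings a barrier in free energy (harmonic, 1 M) above the reactant at its lowest located minimum at ωB97M-V/def2-TZVP//B3LYP-D3(BJ)/def2-SVP in the gas phase that comes to 29.3 kcal/mol. The treatment of the low modes brings a barrier in free energy (low modes after Grimme, 1 atm) above the reactant at its lowest located minimum at ωB97M-V/def2-TZVP//B3LYP-D3(BJ)/def2-SVP in the gas phase that comes to 29.5 kcal/mol. Both changes applied at once bring a barrier in free energy (low modes after Grimme, 1 M) above the reactant at its lowest located minimum at ωB97M-V/def2-TZVP//B3LYP-D3(BJ)/def2-SVP in the gas phase that comes to 29.5 kcal/mol.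

What do other methods give on the same structures? With the saddle point and the minima on both sides kept as optimised at B3LYP-D3(BJ)/def2-SVP, the barrier in electronic energy above the reactant at its lowest located minimum in the gas phase comes to 28.1 kcal/mol at B3LYP-D3(BJ)/def2-SVP, 26.2 kcal/mol at B3LYP-D3(BJ)/def2-TZVP, 38.1 kcal/mol at M06-2X/6-31G(d), 29.4 kcal/mol at PBE0-D3(BJ)/def2-TZVP and 33.9 kcal/mol at ωB97M-V/def2-TZVP. Each can also be set beside the level of the geometry. Set against B3LYP-D3(BJ)/def2-SVP, B3LYP-D3(BJ)/def2-TZVP//B3LYP-D3(BJ)/def2-SVP lowers the barrier, counted from the reactant at its lowest located minimum, by 1.9 kcal/mol, both in electronic energy in the gas phase. Set against B3LYP-D3(BJ)/def2-SVP, M06-2X/6-31G(d)//B3LYP-D3(BJ)/def2-SVP raises the barrier, counted from the reactant at its lowest located minimum, by 10.0 kcal/mol, both in electronic energy in the gas phase. Set against B3LYP-D3(BJ)/def2-SVP, PBE0-D3(BJ)/def2-TZVP//B3LYP-D3(BJ)/def2-SVP raises the barrier, counted from the reactant at its lowest located minimum, by 1.3 kcal/mol, both in electronic energy in the gas phase.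

What does a surrounding medium do to the barrier? Going from the gas phase to a conductor-like polarizable continuum model of toluene at B3LYP-D3(BJ)/def2-SVP, in electronic energy, lowers the barrier, counted from the reactant at its lowest located minimum, by 2.6 kcal/mol, and going from the gas phase to the SMD (solvation model based on density) continuum model of toluene at B3LYP-D3(BJ)/def2-SVP, in electronic energy, lowers the barrier, counted from the reactant at its lowest located minimum, by 2.4 kcal/mol. For the second solvent, going from the gas phase to a conductor-like polarizable continuum model of acetonitrile at B3LYP-D3(BJ)/def2-SVP, in electronic energy, lowers the barrier, counted from the reactant at its lowest located minimum, by 5.1 kcal/mol, and going from the gas phase to the SMD (solvation model based on density) continuum model of acetonitrile at B3LYP-D3(BJ)/def2-SVP, in electronic energy, lowers the barrier, counted from the reactant at its lowest located minimum, by 4.9 kcal/mol.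

Where does the step lead? The path has a reaction energy of 2.8 kcal/mol in electronic energy between the minima at the two ends of the path at B3LYP-D3(BJ)/def2-SVP in the gas phase. The same path has a reaction energy of 5.3 kcal/mol in electronic energy between the minima at the two ends of the path at ωB97M-V/def2-TZVP//B3LYP-D3(BJ)/def2-SVP in the gas phase. The step closes with a reaction energy of 12.3 kcal/mol in electronic energy between the separate, relaxed molecules of the two sides at ωB97M-V/def2-TZVP//B3LYP-D3(BJ)/def2-SVP in the gas phase. The blind forecast of -4.0 kcal/mol for the reaction energy in electronic energy between the separate, relaxed molecules of the two sides at ωB97M-V/def2-TZVP//B3LYP-D3(BJ)/def2-SVP in the gas phase came out 16.3 kcal/mol too low.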